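At the reactant end of the path, before any bond has started to change, the reacting atoms form an open chain, and the whole step as drawn is `CC[C:7]([C-:8](C#N)[N+:4](c1ccccc1)=[CH2:5])=[O:2]>>CC[C:7]1=[C:8](C#N)[N:4](c2ccccc2)[CH2:5][O:2]1`. As drawn, from left to right, this step is a ring closure of an acyl azomethine ylide to a 4-oxazoline. In the reactant `[CH2:5]=[N+:4](c1ccccc1)[C-:8](C#N)[C:7](=[O:2])CC`, O2 carries a double bond to C7, and C7 carries the ethyl group and a single bond to C8. C8 bears the cyano group and a formal negative charge. C8 is also bonded to N4, which bears the phenyl group and a formal positive charge, and N4 is joined by a double bond to C5, a methylene end. The two ends of this chain are O2 and C5, and they share no bond in the reactant. In the product `CC[C:7]1=[C:8](C#N)[N:4](c2ccccc2)[CH2:5][O:2]1`, a five-membered ring holds one oxygen and one nitrogen. Going round that ring from O2, the atoms are C7, C8, N4 and C5, and C5 is bonded back to O2. C5-O2 is the new bond drawn. In the drawing, C7-O2 drops to a single bond, C8-C7 rises to a double bond, and N4-C5 drops to a single bond. The formal charges on C8 and N4 are gone in the drawn product, while the cyano, ethyl and phenyl groups stand on the same atoms on both sides.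

Energies and bond orders now enter. Unless something else is named, an energy here is an electronic energy at B3LYP-D3(BJ)/def2-SVP in the gas phase and a barrier is counted from the minimum at the reactant end of the path. Bond orders are Wiberg bond orders in the IAO basis and charges are IAO charges. The atoms to look at along the way are C5 and O2, the pair that the new bond joins. The point at 26% of the stretch of the path in which the bonds change has an electronic energy at B3LYP-D3(BJ)/def2-SVP in the gas phase of 5.7 kcal/mol above the minimum at the reactant end of the path, with 2.32 Å for C5-O2 (bond order 0.20). Where does the transition state lie? The transition state lies at 50% of the stretch of the path in which the bonds change. What separates C5 from O2 there? The point at 50% of the stretch of the path in which the bonds change has an electronic energy at B3LYP-D3(BJ)/def2-SVP in the gas phase of 6.5 kcal/mol above the minimum at the reactant end of the path, with 2.06 Å for C5-O2 (bond order 0.36). How high is the climb from the reactant end? The calculation gives a barrier that comes to 6.5 kcal/mol in electronic energy above the minimum at the reactant end of the path at B3LYP-D3(BJ)/def2-SVP in the gas phase. Beside it stands a barrier that comes to 5.1 kcal/mol in electronic energy above the minimum at the reactant end of the path at ωB97M-V/def2-TZVP//B3LYP-D3(BJ)/def2-SVP in the gas phase. How far has the bond change come at that saddle point? Judged by how far the bond change has come at the transition state, 32% (under 40% early, over 60% late), the transition state is early; the per cent of the stretch says where it lies on the way, which is another measure. As for its shape, the path runs in one stage. At which point of the stretch does C5-O2 reach the middle of its change? C5-O2 is half changed at 64% of the stretch of the path in which the bonds change. The atoms to read next are again C5 and O2. The point at 98% of the stretch of the path in which the bonds change has an electronic energy at B3LYP-D3(BJ)/def2-SVP in the gas phase of 4.8 kcal/mol below the minimum at the reactant end of the path, with 1.49 Å for C5-O2 (bond order 0.87). The point at 98% of that stretch is not the path's end: its energy stands 2.8 kcal/mol above the minimum at the product end of the path. The step comes out with a -7.6 kcal/mol reaction energy in electronic energy between the minima at the two ends of the path at B3LYP-D3(BJ)/def2-SVP in the gas phase.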